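`F[B-:8](F)([CH2:9][CH:1]=[CH2:7])[N+:6](Cc1ccco1)=[CH2:5]>>F[B:8](F)[N:6](Cc1ccco1)[CH2:5][CH2:7][CH:1]=[CH2:9]`

`CCC(=O)C[N+:6]([B-:8](F)(F)[CH2:9][CH:1]=[CH2:7])=[CH2:5]>>CCC(=O)C[N:6]([B:8](F)F)[CH2:5][CH2:7][CH:1]=[CH2:9]`

The pair shown is made of two reactions of a single class: each time, from left to right as drawn, a transfer of the allyl group from boron to the imine carbon within the adduct of an allylborane with an imine, over a ring of six, giving an aminoborane.

The single change between the two structures is the group on the methylene carbon attached to N6: a 2-furyl ring in the 2-furyl member, a propanoyl group in the propanoyl member. On the left-hand side of each reaction stands the adduct. There, B8 carries a formal negative charge and the allyl chain, which is bonded to boron through C9 and has its double bond between C1 and C7. N6 carries a formal positive charge and a double bond to the methylene end C5. On the right-hand side stands the aminoborane, with both formal charges gone. B8 now has three bonds, and N6 carries a four-carbon chain, running C5, C7, C1, C9, with a double bond at its end. The bond changes are the same in both members. C7-C5 is a new bond, and C9-B8 is lost. N6-C5 drops to a single bond, C7-C1 drops to a single bond, and C1-C9 rises to a double bond. The changed group stands one methylene carbon away from N6, on both sides of both reactions.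

A difference of 1.0 kcal/mol or less is too close to call; above that, the lower reaction energy is the more negative or less positive one; right-hand side less left-hand side, taken between the reactant and the product, each at its lowest located minimum: that is either member's reaction energy; the reaction energies compared are electronic ones, from the single level B3LYP-D3(BJ)/def2-SVP; structures are not part of the comparison: reactants and products are the gas-phase ones in both media.

For the reaction energy in the gas phase the calculation returns -25.4 kcal/mol for the 2-furyl member and -25.5 kcal/mol for the propanoyl member, 0.1 kcal/mol from each other: no lower member is named.

In a conductor-like polarizable continuum model of acetonitrile, -19.3 kcal/mol is computed as the reaction energy of the 2-furyl member, -20.6 kcal/mol as that of the propanoyl member; the propanoyl member's reaction energy is the lower of the two, by 1.3 kcal/mol.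

On paper, the propanoyl member's reaction forwards and the 2-furyl member's backwards add up to an exchange, whose energy is the propanoyl member's reaction energy less the 2-furyl member's.

Putting the conductor-like model of acetonitrile in place of the gas phase shifts the 2-furyl member's reaction energy by +6.1 kcal/mol and the propanoyl member's by +4.9 kcal/mol: the difference goes from -0.1 kcal/mol to -1.3 kcal/mol, a change of 1.2 kcal/mol.

For 182 counted pairs from 134 reactions of the class, signs aside, the median is 5.5 kcal/mol for a reaction energy's shift and 0.6 kcal/mol for a difference's change, and 1.2 kcal/mol bounds the change in eight pairs out of ten; of 102 pairs with a lower member in the gas phase, that member is still the lower in the conductor-like model of acetonitrile in 86, the other one in none, and the call is too close in 16; this pair was itself counted for the class.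

On a further pair from this class, take the difference as it stands in the gas phase and use that value in the conductor-like model of acetonitrile: eight pairs out of ten stay within 1.2 kcal/mol; of the 102 ranked pairs the ranking survives in 86; single reaction energies are shifted at least twice as much, 5.5 kcal/mol against 0.6 kcal/mol in the median; what is measured is the change of medium, not the error of the continuum model.

For this pair the rule is off by 1.2 kcal/mol, a miss within the 1.2 kcal/mol that covers eight pairs in ten; and a ranking is possible in the conductor-like model of acetonitrile (the propanoyl member lower) but not in the gas phase.

How often such an estimate holds was counted on some computed cases of the class; for further cases it may hold less often.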